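`C[C:9]#[N+:8][N-:5][C:6](c1ccccc1F)=[CH2:3]`

A methyl group sits on C9 and an ortho-fluorophenyl ring on C6 in the reaction `C[C:9]#[N+:8][N-:5][C:6](c1ccccc1F)=[CH2:3]>>C[C:9]1=[N:8][N:5]=[C:6](c2ccccc2F)[CH2:3]1`. The step drawn here, read from left to right, is a 1,5-electrocyclisation of an N-vinyl nitrile imine. The reactant, `[CH2:3]=[C:6]([N-:5][N+:8]#[C:9]C)c1ccccc1F`, is an open chain of five reacting atoms: C3, C6, N5, N8 and C9. C9 carries the methyl group and is joined to N8 by a triple bond. N8 bears the formal positive charge and is joined by a single bond to N5, which bears the formal negative charge. N5 is bonded to C6, and C6 carries the aryl ring as well as a double bond to C3. C3 is a terminal methylene carbon with two hydrogens and no other substituent. The fluorine stands on the ring carbon next to the one bonded to C6, outside the five reacting atoms. The two ends of the chain are C3 and C9. The one bond that forms is C9-C3, between the methylene end and the carbon that bears the methyl group. No bond breaks. C6-C3 drops to a single bond, N5-C6 rises to a double bond, and C9-N8 goes from a triple to a double bond. The product, `C[C:9]1=[N:8][N:5]=[C:6](c2ccccc2F)[CH2:3]1`, is a neutral five-membered ring of three carbons and two adjacent nitrogens, with no formal charges; in it C3 is a ring methylene between C6 and C9, C9 bears the methyl group and C6 the aryl ring. Geometries from B3LYP-D3(BJ)/def2-SVP; on them electronic energies in the gas phase, barriers from the reactant at its lowest located minimum. Between B3LYP-D3(BJ)/def2-SVP and ωB97M-V/def2-TZVP this step's barrier moves by -4.6 kcal/mol: from 19.7 kcal/mol to 15.1 kcal/mol. For that change the class's median is -3.4 kcal/mol over 100 steps computed alike; eight of ten lie between -4.6 kcal/mol and -2.9 kcal/mol; this step lies at the lower edge of that span. A next step of this class computed alike: its barrier at B3LYP-D3(BJ)/def2-SVP plus the class's median, give or take 1.2 kcal/mol, is what to expect at ωB97M-V/def2-TZVP: it held in eight of ten or more of these steps. For this step the sum is 16.3 kcal/mol and the barrier at ωB97M-V/def2-TZVP 15.1 kcal/mol: 1.2 kcal/mol apart, within the allowance; without the median added the miss is 4.6 kcal/mol; this step is itself among the 100 steps counted.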